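For the step `C[CH:4]=[CH2:2].COc1ccc([C:3](=[O:10])[O:1][OH:7])cc1>>C[C@H:4]1[CH2:2][O:7]1.COc1ccc([C:3]([OH:10])=[O:1])cc1`, what is each molecule, and which bonds between the named atoms are new and which are gone?

In the alkene `[CH2:2]=[CH:4]C`, C4 carries a methyl group and one hydrogen, C2 is a methylene end, and a double bond joins C2 and C4. In the peracid `COc1ccc([C:3](=[O:10])[O:1][OH:7])cc1`, the terminal oxygen O7 carries H7 and is bonded to O1. O1 sits on C3, the carbon that also bears the carbonyl oxygen O10 and a benzene ring with a methoxy group para to the link to C3.

As drawn, from left to right, this step is an epoxidation of an alkene by a peracid (the Prilezhaev reaction).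

On the product side, `C[C@H:4]1[CH2:2][O:7]1` is a three-membered ring of two carbons and one oxygen, with a methyl group on one ring carbon, and that carbon is drawn with a defined configuration. Beside it stands `COc1ccc([C:3](=[O:1])[OH:10])cc1`, para-methoxybenzoic acid, a carboxylic acid. The ring closes through two new bonds, C2-O7 and C4-O7. C2-C4 drops to a single bond. O7-O1 breaks, and O7 passes to the former alkene carbons. O7-H7 breaks as well, H7 leaves O7, and the new bond H7-O10 forms. C3-O10 drops to a single bond, which makes O10 the hydroxyl oxygen of the acid. O1-C3 rises to a double bond, which makes O1 the carbonyl oxygen of the acid.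

Electronic energies in the gas phase are used throughout; one set of geometries, optimised at B3LYP-D3(BJ)/def2-SVP, serves both levels; each reaction energy is taken between the separate, relaxed molecules of the two sides. From M06-2X/def2-TZVP to ωB97M-V/def2-TZVP this step's reaction energy goes from -53.8 kcal/mol to -50.2 kcal/mol; that is a shift of +3.6 kcal/mol. For this class (503 counted steps), shifts run from +2.5 kcal/mol to +3.8 kcal/mol in eight cases of ten, with a median of +3.1 kcal/mol; this step, one of those counted, lies inside that span. Given a further step of the class, the class's rule gives that step's reaction energy at ωB97M-V/def2-TZVP as the one at M06-2X/def2-TZVP plus 3.1 kcal/mol, allowing 0.7 kcal/mol, that span's farthest reach from its median; it is the shift's spread that the margin measures: how near either level comes to the true value is another matter. On this step: -53.8 kcal/mol plus 3.1 kcal/mol gives -50.7 kcal/mol; at ωB97M-V/def2-TZVP the calculation gives -50.2 kcal/mol; the two values lie 0.5 kcal/mol apart, inside the margin.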